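A: How high is the barrier of this gold step?

B: Start with the drawing. `[Au+:2]<-1(<-[P:1](C(C)(C)C)(C(C)(C)C)c2ccccc2-c2ccccc2)<-[C:4](C)#[C:5]1c1c(-c2cc3c(cc2)ccn3Cc2ccccc2C#N)[nH]nc1[NH2:3]>>[Au:2]([C:5]1=[C:4](C)[NH2+:3]c2c1c([nH]n2)-c1ccc2c(c1)n(cc2)Cc1ccccc1C#N)<-[P:1](C(C)(C)C)(C(C)(C)C)c1c(-c2ccccc2)cccc1`

A: What sits on the metal at the start?

B: An arrow in the drawing marks a ligand atom that lends electrons to the metal, and neighbouring carbons with arrows are held side-on as one unit. The ligands of Au2 at the start include a biphenylyl di-tert-butylphosphine. Gold also holds the alkyne C4-C5, with a methyl group on C4 and a pyrazole ring on C5. The amino nitrogen N3 sits on the neighbouring ring carbon, and the pyrazole also carries an indole, whose nitrogen holds a benzyl group with a nitrile on its ring.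

A: What happens to those atoms?

B: What happens here is the attack of an ortho heteroatom on an aryl alkyne bound to gold. In the drawing C4-N3 forms, and Au2-C4 breaks. At the finish C5, C4 and N3 sit in a new ring fused to the pyrazole, and Au2 holds C5 and P1.

A: Where do the numbers come from?

B: The source of both energies and geometries is the neural network potential OrbMol v2. The complex carries a single positive charge in all, and no counterion was included.

A: Was there a forecast?

B: The forecaster had the structures, the type of step, the method and a remark on the start, but no number. The forecaster held that the phosphine kept the metal firmly in place, judged that its bulk added little direct strain, and saw its donor strength helping the metal slide towards C5. It took C4 as the natural site of attack, with the methyl group stabilising positive charge and the slippage leaving that carbon electron-poor. It judged N3 a poor nucleophile, its lone pair being shared with the electron-rich pyrazole, and it counted real strain in bending the alkyne within the fused ring. It therefore expected a barrier of middling height, above that of an unconstrained attack. The product gained a strong carbon-nitrogen bond and a strong vinyl-gold bond, but it held charge on a bare ammonium nitrogen and kept the ring strain, and the forecaster judged that these effects almost cancelled, leaving the step slightly downhill. From such a step the forecaster expected a roughly central saddle point, with the metal slipping onto C5 as N3 arrived.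

A: And the energies?

B: OrbMol v2 was fitted to ωB97M-V/def2-TZVPD, and a small network taught at that level on like steps corrected its electronic energies. The electronic energies hold no zero-point energy. Energies are gas-phase electronic energy, measured from the first minimum. The step has a 19.9 kcal/mol barrier. The path began from one starting conformer. The step ends 9.3 kcal/mol above its start, leaving 10.6 kcal/mol for the reverse step. On the barrier the forecaster named 15.0 kcal/mol, which is 4.9 kcal/mol too low. On end minus start the forecaster named -3.0 kcal/mol, which is 12.3 kcal/mol too low.

A: What do the distances and angles read?

B: C4-N3 is 2.21 Å at the top and 1.56 Å at the finish. Au2-C4 is 2.25 Å at the outset, 2.85 Å at the top and 3.08 Å at the finish. Au2-C5 runs from 2.31 Å at the outset to 2.10 Å at the top and to 2.06 Å at the finish. C5-C4 is 1.27 Å at the top, against 1.23 Å at the outset and 1.34 Å at the finish. The angle Au2-C5-C4 moves from 72° through 113° at the top to 129°. The angle P1-Au2-C5 is 169° both at the top and at the finish. The guess for C4-N3 at the saddle, 2.00 Å, was 0.21 Å too short. The guess for Au2-C4 at the saddle point, 2.75 Å, turned out 0.10 Å too short.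

A: What about the rest of the cycle?

B: The earlier and later steps of the cycle were not computed.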